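Start from the drawing: `Br/[CH:9]=[CH:7]/[CH:6]=[CH2:3].CO/[CH:5]=[CH:1]/C#N>>CO[C@H:5]1[C@H:9](Br)[CH:7]=[CH:6][CH2:3][C@@H:1]1C#N`. Bromine sits on C9, one end of the diene, and C9 gains a new bond in this step, so the varied group stands right on a reacting atom. C3, the other end of the diene, is a bare methylene end. On the partner, C5 carries the methoxy group and C1 carries the cyano group. Two bonds form, C3-C1 and C9-C5, and the reacting atoms make a ring of six atoms; both members take the endo path. The other member swaps bromine for methyl on C9: `[CH2:3]=[CH:6]/[CH:7]=[CH:9]/C` in place of `[CH2:3]=[CH:6]/[CH:7]=[CH:9]/Br`. In the product `CO[C@H:5]1[C@H:9](Br)[CH:7]=[CH:6][CH2:3][C@@H:1]1C#N` the methoxy group and the varied group stand on adjacent ring carbons, C5 and C9.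

From these structures the forecaster reasoned that methyl would lift the diene's filled orbitals and tighten the match with the empty orbital of the partner. It reasoned that bromine would pull density out of the diene and leave it a poorer partner. The forecaster assumed that size effects of the two groups would nearly cancel. It concluded that the methyl member would have the lower barrier, and it guessed a definite value for the gap.

Unless something else is named, barriers are counted from the separated molecules and given in electronic energy, in the gas phase, at ωB97M-V/def2-TZVP//B3LYP-D3(BJ)/def2-SVP. The blind forecast that the methyl member would have the lower barrier does not hold: the barrier in electronic energy above the separated molecules at ωB97M-V/def2-TZVP//B3LYP-D3(BJ)/def2-SVP in the gas phase for the methyl member, 27.0 kcal/mol, is higher than that for the bromo member, 24.4 kcal/mol. As for the size of the gap, the blind forecast of 1.5 kcal/mol for the gap by which the methyl member would lie below the other, both barriers taken in electronic energy above the separated molecules at ωB97M-V/def2-TZVP//B3LYP-D3(BJ)/def2-SVP in the gas phase, came out 4.1 kcal/mol too large. The barrier in electronic energy above the separated molecules at ωB97M-V/def2-TZVP//B3LYP-D3(BJ)/def2-SVP in the gas phase of the bromo member lies 2.6 kcal/mol below that of the methyl member.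

Now the two transition states, one bond at a time. The varied group sits on C9, and the question opens at the bond that C9 makes. In the optimised structures, C9-C5 at the transition state of the bromo member, 2.31 Å, is longer than that bond at the transition state of the methyl member, 2.19 Å. By bond order is meant the Wiberg bond order in the IAO basis, at B3LYP-D3(BJ)/def2-SVP. On the progress of that bond, the share of its change in bond order that C9-C5 has made at the transition state of the bromo member, 34%, is smaller than that at the transition state of the methyl member, 40%.

The other new bond joins C3, the bare end of the diene, to C1, the carbon with the cyano group. For its length, C3-C1 at the transition state of the bromo member, 2.15 Å, is shorter than that bond at the transition state of the methyl member, 2.21 Å. The share of its change in bond order that C3-C1 has made at the transition state of the methyl member, 39%, and that at the transition state of the bromo member, 41%, are about the same.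

Next, each member on its own. In the methyl member, C3-C1 at the transition state of the methyl member, 2.21 Å, and C9-C5, 2.19 Å, are about the same, and at the transition state of the methyl member, C9-C5 and C3-C1 are about equally far along. In the bromo member, C3-C1 at the transition state of the bromo member, 2.15 Å, is shorter than C9-C5, 2.31 Å. Along the path as a whole, the transition state is early in both members.

In the product, C6-C7 rises to a double bond, while C3-C6, C7-C9 and C1-C5 each drop to a single bond. For the energy of that change, the reaction energy in electronic energy between the separate, relaxed molecules of the two sides at ωB97M-V/def2-TZVP//B3LYP-D3(BJ)/def2-SVP in the gas phase for the methyl member, -40.1 kcal/mol, is higher than that for the bromo member, -41.8 kcal/mol.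

One more look at the two barriers: the barrier in electronic energy above the separated molecules at B3LYP-D3(BJ)/def2-SVP in the gas phase for the bromo member, 18.2 kcal/mol, is lower than that for the methyl member, 21.0 kcal/mol.

And the C3-C1 distance at the transition state, does it go along with the barrier in this pair?

In this pair the lower barrier in electronic energy above the separated molecules at ωB97M-V/def2-TZVP//B3LYP-D3(BJ)/def2-SVP in the gas phase goes with the shorter C3-C1 distance at the transition state.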